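The bonds to be made and broken are read from the reaction as drawn: `N#CC[C:8](=[O:10])[CH:5]=[C:4]=[O:1].C[CH:2]=[O:3]>>C[C@H:2]1[O:10][C:8](CC#N)=[CH:5][C:4](=[O:1])[O:3]1`. Two bonds form, O10-C2 and C4-O3, and no bond breaks outright.

The step drawn here, read from left to right, is a [4+2] cycloaddition of an alpha-oxoketene with a carbonyl compound to a 1,3-dioxin-4-one.

What are the two molecules? The left-hand molecule, `N#CC[C:8](=[O:10])[CH:5]=[C:4]=[O:1]`, ends in a ketene unit: C4 is bonded to O1 and to C5, and C5, which bears one hydrogen, is bonded to C8. C8 is a ketone carbon with O10 as its oxygen, and its remaining substituent is a cyanomethyl group, a methylene carbon bearing the cyano group. The right-hand molecule, `C[CH:2]=[O:3]`, is acetaldehyde: C2 bears a methyl group and one hydrogen, and O3 is its carbonyl oxygen.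

Which atoms of each molecule react? The ketene molecule offers a chain of four atoms, O10, C8, C5 and C4. The aldehyde offers C2 and O3. O10 is the end of the chain that meets C2, and C4 is the end that meets O3.

Which bonds between these atoms change their drawn order? C8-C5 rises to a double bond. O10-C8 drops to a single bond. C5-C4 drops to a single bond, and the ketene unit is lost. C2-O3 drops to a single bond.

What is new in the product, `C[C@@H:2]1[O:3][C:4](=[O:1])[CH:5]=[C:8](CC#N)[O:10]1`? It has a six-membered ring of O10, C2, O3, C4, C5 and C8. C2 now bears two ring oxygens beside its methyl group and hydrogen, and it is a stereocentre, drawn with one configuration. C4 now bears O3 beside O1 and is the carbonyl carbon of a cyclic ester. C8 keeps the cyanomethyl group and now bears O10 as a ring oxygen.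

The geometries come from B3LYP-D3(BJ)/def2-SVP; the barriers, electronic energies in the gas phase, count from the complex of the two partners.

The two molecules first bind to a complex that lies 5.7 kcal/mol below them at M06-2X/def2-TZVP; from the separated molecules the saddle point stands at 3.0 kcal/mol: the barriers here count from the complex, where the climb starts.

From M06-2X/def2-TZVP to ωB97M-V/def2-TZVP this step's barrier goes from 8.7 kcal/mol to 7.7 kcal/mol: by -1.0 kcal/mol.

Of its class 248 steps are computed alike: for them that move has a median of -1.1 kcal/mol, and eight of ten lie between -1.5 kcal/mol and -0.7 kcal/mol: this step lies inside that span.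

In eight of ten or more of these steps the class's median, added to the barrier at M06-2X/def2-TZVP, gave the barrier at ωB97M-V/def2-TZVP to within 0.4 kcal/mol: on a next step of the class computed alike allow for that much.

This step's own sum, 7.6 kcal/mol, misses its barrier at ωB97M-V/def2-TZVP by 0.1 kcal/mol: within the allowance; without the median added the miss is 1.0 kcal/mol; this step is one of the 248 steps counted.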